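`C[CH2:7][OH:4].CCOC[CH:8]=[O:6]>>C[CH:7]=[O:4].CCOC[CH2:8][OH:6]`

`C[CH2:7][OH:4].C1COC(C[CH:8]=[O:6])O1>>C[CH:7]=[O:4].C1COC(C[CH2:8][OH:6])O1`

One class holds both reactions shown: taken from left to right as drawn, either one is an uncatalysed transfer of two hydrogens from an alcohol to a carbonyl group.

Ethanol stands on the left-hand side of both reactions and acetaldehyde on the right-hand side. Ethanol carries H7 on C7 and H4 on O4. Its partner on the left-hand side is an aldehyde with the carbonyl carbon C8 and the carbonyl oxygen O6, and on the right-hand side that molecule is a primary alcohol. For both reactions, the right-hand side has two bonds that the left-hand side has not, H7-C8 and H4-O6, and two bonds of the left-hand side are gone, H7-C7 and O4-H4. C7-O4 rises to a double bond, and C8-O6 drops to a single bond. The one changed group is attached to the methylene carbon bonded to C8. In the ethoxy member, an ethyl group is joined through an oxygen atom to that methylene carbon. In the 1,3-dioxolan-2-yl member, that carbon is bonded to the ring carbon lying between two ring oxygens. This ring has five atoms, three carbons and two oxygens. On both sides of each reaction, the changed group sits on that methylene carbon, next to C8.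

Both reaction energies are defined alike: the difference between the separate, relaxed molecules of the two sides, with the left-hand side subtracted; the same structures, those optimised at B3LYP-D3(BJ)/def2-SVP, are used at both levels; the reaction energies compared are electronic ones, for the gas phase; reaction energies are ranked with their signs, the more negative being the lower, and not ranked at 1.0 kcal/mol or less apart. At M06-2X/def2-TZVP the reaction energy of the ethoxy member is -4.6 kcal/mol and that of the 1,3-dioxolan-2-yl member -3.5 kcal/mol, so that the ethoxy member lies 1.1 kcal/mol lower. For the reaction energy at ωB97M-V/def2-TZVP the calculation returns -4.5 kcal/mol for the ethoxy member and -3.5 kcal/mol for the 1,3-dioxolan-2-yl member; neither is named as the lower, since 1.0 kcal/mol is too close to call. The difference, the 1,3-dioxolan-2-yl member's reaction energy less the ethoxy member's, is what a formal exchange would cost or give: the 1,3-dioxolan-2-yl member's reaction forwards together with the ethoxy member's backwards. On going from M06-2X/def2-TZVP to ωB97M-V/def2-TZVP the reaction energy of the ethoxy member shifts by +0.1 kcal/mol, the one of the 1,3-dioxolan-2-yl member by 0.0 kcal/mol; the difference was +1.1 kcal/mol and becomes +1.0 kcal/mol: a change of 0.1 kcal/mol. Within the class (249 counted pairs from 225 reactions), by size, reaction energies shift by 0.2 kcal/mol in the median and differences change by 0.2 kcal/mol; eight in ten differences change by no more than 0.4 kcal/mol; a lower member is named at M06-2X/def2-TZVP in 154 pairs; at ωB97M-V/def2-TZVP that member stays lower in 150, gives way in none, and the call is too close in 4; this pair was itself counted. If a further pair from the class is to be judged, estimate the difference at ωB97M-V/def2-TZVP by the one at M06-2X/def2-TZVP; eight times out of ten the two lie within 0.4 kcal/mol; in 150 of the 154 ranked pairs the lower member stays the same; single reaction energies are shifted no more than differences in this class: 0.2 kcal/mol against 0.2 kcal/mol in the median; the accuracy of either level is not what these counts test. For this pair the rule is off by 0.1 kcal/mol, a miss within the 0.4 kcal/mol that covers eight pairs in ten; the ethoxy member lies lower at M06-2X/def2-TZVP, while at ωB97M-V/def2-TZVP no lower member can be named.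

How often such an estimate holds was counted on some computed cases of the class; for further cases it may hold less often.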